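`[cH:3]1[cH:8][n:11][n:5][cH:9][n:4]1.CC(C)(C)OC(=O)[CH:10]=[CH2:7]>>CC(C)(C)OC(=O)[C@H:10]1[C@@H:9]2[N:5]=[N:11][C@@H:8]([CH:3]=[N:4]2)[CH2:7]1`

`[cH:3]1[cH:8][n:11][n:5][cH:9][n:4]1.[CH2:7]=[CH2:10]>>[CH:3]1=[N:4][C@@H:9]2[N:5]=[N:11][C@H:8]1[CH2:7][CH2:10]2`

One class holds both reactions shown: taken from left to right as drawn, either one is a Diels-Alder reaction of an azine with an alkene or allene.

Both the tert-butoxycarbonyl member and the hydrogen member start from the same ring on the left-hand side: six atoms in the order C3, C8, N11, N5, C9, N4, three of them nitrogens. Its partner in each case is an alkene with the double bond C7-C10. On the right-hand side of each reaction stands one molecule, a bicycle with C8 and C9 as bridgeheads, linked by three bridges of two atoms each: C7-C10, N11-N5 and C3-N4.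

Two bonds are new, C8-C7 and C9-C10, and they tie the alkene carbons to the ring carbons. The alkene's double bond is gone: C7-C10 drops to a single bond. In the old ring, C3-C8, C8-N11, N5-C9 and C9-N4 each drop to a single bond, while N11-N5 and C3-N4 each rise to a double bond.

The one group that is changed sits on C10, on the left-hand side and on the right-hand side alike. In the tert-butoxycarbonyl member C10 carries the tert-butoxycarbonyl group; in the hydrogen member it carries a hydrogen. That places the group directly on an atom whose bonds change: on the left at one end of the double bond, on the right on the carbon bonded to C9. The group's carbonyl carbon is the atom attached to C10, and its oxygens and tert-butyl part lie beyond that carbon.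

Structures are not part of the comparison: reactants and products are those of B3LYP-D3(BJ)/def2-SVP, and so are the harmonic frequencies; lower means more negative or less positive, and a lower member is named only where the two differ by more than 1.0 kcal/mol; right-hand side less left-hand side, taken between the separate, relaxed molecules of the two sides: that is either member's reaction energy; only the kind of energy changes; level and medium stay B3LYP-D3(BJ)/def2-SVP and the gas phase; the conditions behind a free energy are an ideal gas at 1 atm for each molecule, and 298.15 K; both reactions join two molecules into one; the entropy lost with the free motion of two molecules enters only the free energy, with a plus sign.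

Taken in electronic energy, the reaction energy is -16.9 kcal/mol in the tert-butoxycarbonyl member's case and -18.0 kcal/mol in the hydrogen member's: the hydrogen member is lower in reaction energy by 1.1 kcal/mol.

For the reaction energy in free energy the calculation returns 0.9 kcal/mol for the tert-butoxycarbonyl member and -1.0 kcal/mol for the hydrogen member: the hydrogen member is lower in reaction energy by 1.9 kcal/mol.

Subtracting the tert-butoxycarbonyl member's reaction energy from the hydrogen member's gives the energy of a formal exchange: the hydrogen member's reaction forwards, the tert-butoxycarbonyl member's backwards.

The tert-butoxycarbonyl member's reaction energy shifts by +17.8 kcal/mol between electronic energy and free energy; the hydrogen member's shifts by +17.0 kcal/mol: the difference goes from -1.1 kcal/mol to -1.9 kcal/mol, a change of 0.8 kcal/mol.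

For this class the count runs over 319 pairs, which draw on 277 reactions: the median sizes are 18.9 kcal/mol for the shift of a reaction energy and 0.6 kcal/mol for the change of a difference; in eight pairs out of ten the change stays at 1.1 kcal/mol or less; a lower member is named in electronic energy in 233 pairs; in free energy that member stays lower in 213, gives way in none, and the call is too close in 20; this pair is one of the pairs counted for the class.

For one more pair from the class, estimate the difference in free energy by the one in electronic energy; eight times out of ten the two lie within 1.1 kcal/mol; in 213 of the 233 ranked pairs the lower member stays the same; for a single reaction energy the median shift is 18.9 kcal/mol: at least twice a difference's 0.6 kcal/mol; the counts compare one setting with the other and give no verdict on the harmonic treatment.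

Carried over unchanged, this pair's difference would be off by 0.8 kcal/mol, within the 1.1 kcal/mol allowed; and the hydrogen member keeps the lower reaction energy from electronic energy to free energy.

How often such an estimate holds was counted on some computed cases of the class; for further cases it may hold less often.

The electronic reaction energies are better taken from ωB97M-V/def2-TZVP, which on the same geometries gives -20.2 kcal/mol for the tert-butoxycarbonyl member and -21.1 kcal/mol for the hydrogen member. In free energy that makes -2.4 kcal/mol for the tert-butoxycarbonyl member, which is downhill, not uphill.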